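`C[C:2](C)=[S+:5][O-:3].C[C:7]#[CH:6]>>C[C:2]1(C)[S:5][O:3][C:7](C)=[CH:6]1`

`C[C:2](C)=[S+:5][O-:3].C[Si](C)(C)[C:7]#[CH:6]>>C[Si](C)(C)[C:7]1=[CH:6][C:2](C)(C)[S:5][O:3]1`

As drawn, from left to right, either reaction is a 1,3-dipolar cycloaddition of a sulfine (a thiocarbonyl oxide) to an alkyne.

The same sulfine reacts in the methyl member and in the trimethylsilyl member, and the same two bonds form. This sulfine carries two methyl groups on C2; C2 is double-bonded to S5, and S5 holds O3 by a single bond, with a positive formal charge on S5 and a negative one on O3. Its partner in each member is a terminal alkyne, with a carbon-carbon triple bond C6-C7 and a hydrogen on C6: propyne in the methyl member, trimethylsilylacetylene in the trimethylsilyl member. The new bonds are C2-C6 and O3-C7, formed in the same step. No bond breaks outright as drawn: C2-S5 drops to a single bond, and C6-C7 drops to a double bond. The one group that changes is the substituent on C7, a methyl group in the methyl member and a trimethylsilyl group, joined through silicon, in the trimethylsilyl member. It sits directly on an atom of the new O3-C7 bond. Each product is a neutral five-membered ring of C2, S5, O3, C7 and C6, with a double bond between C6 and C7, two methyl groups on C2, and the varied group on C7.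

Two barriers that lie 1.0 kcal/mol or less apart count as too close to call; the geometries come from B3LYP-D3(BJ)/def2-SVP for both levels; the two barriers have the same kind of zero: the separated molecules; every barrier below is an electronic energy in the gas phase. The barriers at B3LYP-D3(BJ)/def2-SVP are 14.2 kcal/mol for the methyl member and 9.8 kcal/mol for the trimethylsilyl member, a gap of 4.4 kcal/mol with the trimethylsilyl member as the lower. The methyl member comes to a barrier of 21.5 kcal/mol at B3LYP-D3(BJ)/def2-TZVP, the trimethylsilyl member to one of 18.6 kcal/mol; between the two lies a gap of 2.9 kcal/mol, the trimethylsilyl member being the lower. Between B3LYP-D3(BJ)/def2-SVP and B3LYP-D3(BJ)/def2-TZVP the two barriers move by +7.3 kcal/mol (the methyl member) and +8.8 kcal/mol (the trimethylsilyl member); the gap, the trimethylsilyl member's barrier less the methyl member's, goes from -4.4 kcal/mol to -2.9 kcal/mol: a move of 1.5 kcal/mol. For the 562 pairs counted in this class, which 457 reactions make up, a barrier's move has a median size of 8.1 kcal/mol, a gap's move one of 0.6 kcal/mol, and eight of ten gaps move by no more than 1.0 kcal/mol; where the gap is called at B3LYP-D3(BJ)/def2-SVP, in 276 pairs, the order holds at B3LYP-D3(BJ)/def2-TZVP in 217, turns in none and is too close to call in 59; the count takes in this pair too. Should a further pair of this class come up, the gap at B3LYP-D3(BJ)/def2-TZVP is estimated as the gap at B3LYP-D3(BJ)/def2-SVP, plus or minus 1.0 kcal/mol in eight cases of ten; a barrier by itself moves by 8.1 kcal/mol in the median, at least twice as far as a gap (0.6 kcal/mol); how true either level is lies outside these numbers. The gap of this pair moves by 1.5 kcal/mol, which lies beyond the 1.0 kcal/mol that covers eight cases of ten; the pair's order holds: the trimethylsilyl member has the lower barrier at B3LYP-D3(BJ)/def2-SVP and at B3LYP-D3(BJ)/def2-TZVP.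

How often such an estimate holds was counted on some computed cases of the class; for further cases it may hold less often.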